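How far along its path does the saddle point lie when this oxanorbornadiene gives up acetylene, and does this step go with the rest of its class?

Start with what the drawing puts on and next to the reacting atoms: `Brc1ccc([C:5]2=[CH:7][C@@H:8]3O[C@H:9]2[CH:1]=[CH:3]3)cc1>>Brc1ccc(-[c:5]2[cH:7][cH:8]o[cH:9]2)cc1.[CH:3]#[CH:1]`. C5 carries a para-bromophenyl group, and it is the one carbon of the bicyclic skeleton with a substituent other than hydrogen. C7, its double-bond partner, carries one hydrogen. C8 and C9 are the two bridgeheads; each carries one hydrogen and the bridging oxygen, and C9 stands directly beside the aryl-bearing C5. C1 and C3 make up the other two-carbon bridge, a plain carbon-carbon double bond with one hydrogen on each atom and no further group.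

The step drawn here, read from left to right, is a retro-Diels-Alder loss of an alkyne from a 7-oxanorbornadiene to a furan.

Now follow the atoms through the step. In the reactant `Brc1ccc([C:5]2=[CH:7][C@H:8]3[CH:3]=[CH:1][C@@H:9]2O3)cc1`, two bonds break: C8-C3 and C9-C1. These are the two single bonds that tie the unsubstituted bridge to the bridgeheads. With them gone, C1-C3 leaves as the alkyne `C#C`; that bond is drawn double in the reactant and triple in the alkyne. What stays behind is the furan `Brc1ccc(-[c:5]2[cH:7][cH:8]o[cH:9]2)cc1`. Its ring runs through the oxygen, C8, C7, C5 and C9, atoms that were already bonded in that sequence in the reactant. Written with alternating bonds, that ring shows the remaining changes: C8-C7 rises to a double bond, C5-C9 rises to a double bond, and C7-C5 drops to a single bond. No new bond appears between atoms that were unbonded in the reactant; every other change is a change of order along bonds already there.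

The para-bromophenyl group stays on C5, and each hydrogen stays on its carbon. In the furan, C5 is separated from the ring oxygen by C9 on one side and by C7 and C8 on the other. The two breaking bonds also differ in their surroundings as drawn: C9-C1 starts at the bridgehead beside the aryl-bearing C5, and C8-C3 starts at the bridgehead beside C7, which carries hydrogen.

At B3LYP-D3(BJ)/def2-SVP in the gas phase: electronic energies, counted from the minimum at the reactant end of the path; a bond's progress is the share made of its change in Wiberg bond order between the path's two ends. The step has a barrier of 37.0 kcal/mol and a reaction energy of +11.5 kcal/mol. The saddle point in numbers: C8-C3 2.23 Å (bond order 0.36) and C9-C1 2.10 Å (bond order 0.42). At the saddle point the two breaking bonds have come 60% of their way on the mean; its class, 90 steps computed alike, has a median of 60%, with eight of ten from 59% to 62%: this step lies at that median. Up to a reaction energy of +11.2 kcal/mol, their median, these steps make up the less uphill half, with saddle points at a median of 60%; the other half at 61%: in this class the two halves do not part clearly; this step is of the more uphill half. Its class beside two others computed alike, in the order of their median reaction energies; each gives that median and the median of how far the bonds have come at the saddle points: 1,461 steps of the kind a 1,3-dipolar cycloaddition of a nitrile oxide to an alkene: -34.6 kcal/mol, 26%; 37 steps of the kind a transfer of two hydrogens from formic acid to an imine, drawn as one step: -17.3 kcal/mol, 50%; this step's own class, 90 steps: +11.2 kcal/mol, 60%. At the more reliable ωB97M-V/def2-TZVP the median reaction energy for the 1,3-dipolar cycloaddition of a nitrile oxide to an alkene would be about -45 kcal/mol in place of -34.6 kcal/mol.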